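Student: How far off would a chemist be who guessed the barrier and the transition-state geometry of this loss of carbon dioxide from the drawings alone?

Tutor: Let us follow one such attempt. The forecaster thought at once of a ring that comes apart, with carbon dioxide leaving a bridged lactone. The starting material is `COC(=O)[C@:7]12[C@@H]3C[C@@H]3[C@H:9]([CH:3]=[CH:4]1)[O:5][C:8]2=O`, and the products are `COC(=O)[C:7]1=[CH:4][CH:3]=[CH:9][C@H]2C[C@H]21` and `O=[C:8]=[O:5]`. Read the drawings slowly. C7 carries the methyl ester group, sits next to a cyclopropane carbon and is tied to the lactone carbonyl carbon C8. C9 carries a hydrogen, sits next to the other cyclopropane carbon and is tied to the ring oxygen O5. In the step C7-C8 breaks and C9-O5 breaks. C7-C4 rises to a double bond, C3-C9 rises to a double bond, C8-O5 rises to a double bond, and C4-C3 drops to a single bond. What remains is a cyclohexadiene fused to the three-membered ring.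

Now the reasoning toward numbers. The forecaster reasoned that the ester group and the cyclopropane could both spread out whatever radical or cationic character appears at C7 as its bond to C8 stretches (a partly mistaken premise, since an ester is an acceptor that stabilises a radical but not a cation). It therefore expected the carbon-carbon bond to be the more stretched of the two at the saddle point. The forecaster thought that the carbon-oxygen bond would trail slightly, since the oxygen end should profit little from running on. For the barrier, the forecaster assumed that extrusions of this kind would need strong heating, and it expected the presumed stabilisation at C7 and the opening of the cage to take something off that figure. As for position, the forecaster pictured a saddle point that would be neither near the start nor near the end of the path.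

What does the calculation give? The located saddle point has the methyl ester's carbonyl group s-cis to the forming C7-C4 double bond and has a single imaginary frequency of 520i cm-1. The two bonds begin with C7-C8 measuring 1.56 Å at the reactant end of the path and C9-O5 measuring 1.47 Å. At the top the calculation gives 1.81 Å for C7-C8 and 2.06 Å for C9-O5 at the transition state. To see how much bonding is left we need a convention: the bond orders are of Wiberg's kind, in the IAO basis and the charges are IAO charges, at B3LYP-D3(BJ)/def2-SVP. With that in hand, the bond order of C9-O5 at the transition state, 0.34, is smaller than that of C7-C8, 0.58. Expressed as progress, C7-C8 has covered 35% of the way to its product bond order at the transition state, while C9-O5 has covered 62% of the way to its product bond order. So the guess that the carbon-carbon bond would be the more stretched, with the carbon-oxygen bond trailing, does not hold. On the sequence, along the path C9-O5 changes before C7-C8, and along the path the bonds change in one stage. Averaged over both, the two breaking bonds have made 48% of their change in bond order on average at the transition state, and the calculation assigns a synchronicity of 0.72 at the transition state.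

Now the energies, again with a convention: what follows is enthalpy at ωB97M-V/def2-TZVP on geometries from B3LYP-D3(BJ)/def2-SVP in the gas phase wherever nothing else is named, with each barrier counted from the minimum at the reactant end of the path. The calculation gives a 24.2 kcal/mol barrier in enthalpy above the minimum at the reactant end of the path at ωB97M-V/def2-TZVP//B3LYP-D3(BJ)/def2-SVP in the gas phase. For the whole step it gives a reaction energy of -18.2 kcal/mol in enthalpy between the minima at the two ends of the path at ωB97M-V/def2-TZVP//B3LYP-D3(BJ)/def2-SVP in the gas phase.

That lets us go through the guesses one by one. On the height of the climb, the blind forecast of 27.0 kcal/mol for the barrier in enthalpy above the minimum at the reactant end of the path at ωB97M-V/def2-TZVP//B3LYP-D3(BJ)/def2-SVP in the gas phase came out 2.8 kcal/mol too high. On the carbon-carbon distance, the blind forecast of 2.15 Å for C7-C8 at the transition state came out 0.34 Å too long. On the carbon-oxygen distance, the forecast of 2.00 Å for C9-O5 came out 0.06 Å too short, which counts as a hit. On where the saddle point lies, the blind forecast that the transition state would be central holds: this is a central transition state.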